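`C[NH:6]CC(=O)O.[O:8]=[N:7][NH2:9]`

Four atoms make up the ring in which the bonds change at the saddle point: N6, H6, O8 and N7. The amine `C[NH:6]CC(=O)O` carries H6 on N6, which also holds a methyl group and the methylene group of the acetic acid arm. Its partner `[NH2:9][N:7]=[O:8]` has N7 in the middle, joined to O8 by a double bond as drawn and to the amino nitrogen N9 by a single bond. In the product `C[N:6](CC(=O)O)[N:7]([NH2:9])[OH:8]` the two molecules are one. The bond N7-N6 forms, the bond O8-H6 forms, and the bond N6-H6 breaks. The bond N7-O8 drops to a single bond, so that N7 ends with three single bonds and O8 as a hydroxyl oxygen. All of this happens in the same step, written with labels as `C[NH:6]CC(=O)O.[O:8]=[N:7][NH2:9]>>C[N:6](CC(=O)O)[N:7]([OH:8])[NH2:9]`.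

How high is the climb to such a four-membered arrangement, and how much does the answer move when the method changes? The saddle point and the minima on both sides of it were optimised once, and every further method is a single point on those structures. For the energies of this paragraph, barriers are counted from the separated molecules; unless something else is named they are given in electronic energy, in the gas phase, at B3LYP-D3(BJ)/def2-SVP. For the geometries' own method the calculation gives a barrier of 43.6 kcal/mol in electronic energy above the separated molecules at B3LYP-D3(BJ)/def2-SVP in the gas phase. What remains of this value when the same functional is used with the dispersion term taken away? The calculation then gives a barrier of 48.9 kcal/mol in electronic energy above the separated molecules at B3LYP/def2-SVP//B3LYP-D3(BJ)/def2-SVP in the gas phase. Put as a difference, at B3LYP-D3(BJ)/def2-SVP, in electronic energy, the D3(BJ) dispersion term lowers the barrier, counted from the separated molecules, by 5.3 kcal/mol. What does a second functional with another basis set give on the same structures? The result is a barrier of 52.9 kcal/mol in electronic energy above the separated molecules at ωB97M-V/def2-TZVP//B3LYP-D3(BJ)/def2-SVP in the gas phase. According to the calculation, going from B3LYP-D3(BJ)/def2-SVP to ωB97M-V/def2-TZVP//B3LYP-D3(BJ)/def2-SVP, in electronic energy in the gas phase, raises the barrier, counted from the separated molecules, by 9.3 kcal/mol.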